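`[CH:2]#[N+:3][O-:7].C[C:5](c1ncco1)=[S:8]`

Let us begin with the ring of five atoms in which the bonds change, C2, N3, O7, C5 and S8, and write them on the board as `[CH:2]#[N+:3][O-:7].C[C:5](c1ncco1)=[S:8]>>C[C@@:5]1(c2ncco2)[O:7][N:3]=[CH:2][S:8]1`. As drawn, from left to right, this step is a 1,3-dipolar cycloaddition of a nitrile oxide to a thiocarbonyl group. Partner A is `[CH:2]#[N+:3][O-:7]`, which bears C2, N3 and O7, and partner B is `C[C:5](=[S:8])c1ncco1`, which bears C5 and S8.

Now we read the drawing. In partner A, C2 carries a hydrogen and a triple bond to N3, which bears the formal positive charge, and O7, bonded to N3, bears the formal negative charge. In partner B, C5 carries a methyl group, a five-membered ring holding oxygen and nitrogen, and a double bond to S8. Two bonds form: C2-S8 and O7-C5. Nothing is drawn as breaking; S8-C5 drops to a single bond, and C2-N3 is drawn double in the product. What do we want to know? Does the path pass through an intermediate? Which of the two new bonds changes first? Which partner gives electrons to which?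

We fix one convention as we turn to the path: the bond orders are of Wiberg's kind, in the IAO basis and the charges are IAO charges, at B3LYP-D3(BJ)/def2-SVP. The path runs in one stage, and along the path C2-S8 changes before O7-C5.

What does the saddle point look like? There the calculation has C2-S8 at 2.37 Å and O7-C5 at 2.50 Å at the transition state. At the other end of the step we find a C2-S8 distance of 1.76 Å at the product end of the path and an O7-C5 distance of 1.45 Å. The saddle point has a single imaginary frequency of 316i cm-1. C2-S8 makes up 74% of the stretching of the two forming bonds in the imaginary mode, and O7-C5 makes up 26% of the stretching of the two forming bonds in the imaginary mode.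

How far has each new bond come? The bond order of O7-C5 at the transition state, 0.16, is smaller than that of C2-S8, 0.32. C2-S8 stands at 30% of its change in bond order at the transition state, and O7-C5 stands at 17% of its change in bond order. Inside the partners, the bonds of the ring stand at a bond order of 2.17 for C2-N3, a bond order of 1.54 for S8-C5 and a bond order of 1.44 for N3-O7. And where between reactant and product does this point lie? The transition state is early, and the two forming bonds have made 23% of their change in bond order on average at the transition state.

To ask which partner gives electrons, we look at the frontier orbitals, where the gap from the HOMO of partner B to the LUMO of partner A at B3LYP-D3(BJ)/def2-SVP, 6.4 eV, is larger than the gap from the HOMO of partner A to the LUMO of partner B at B3LYP-D3(BJ)/def2-SVP, 4.7 eV.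

Now we come to energies, and what follows is electronic energy with zero-point energy at ωB97X-D/def2-TZVP on geometries from B3LYP-D3(BJ)/def2-SVP in the gas phase wherever nothing else is named, with each barrier counted from the complex of the two partners. What does it cost to bend each partner into shape? The electronic distortion energy of partner A at B3LYP-D3(BJ)/def2-SVP in the gas phase, 12.3 kcal/mol, is larger than that of partner B, 1.8 kcal/mol. Against that cost stands an electronic interaction energy of -12.6 kcal/mol between the two distorted partners at the transition state at B3LYP-D3(BJ)/def2-SVP in the gas phase.

How high is the climb? The calculation gives a barrier in electronic energy with zero-point energy above the complex of the two partners at ωB97X-D/def2-TZVP//B3LYP-D3(BJ)/def2-SVP in the gas phase that comes to 11.3 kcal/mol. And where does the step end? It ends at the new ring, with a reaction energy of -31.9 kcal/mol in electronic energy with zero-point energy between the minima at the two ends of the path at ωB97X-D/def2-TZVP//B3LYP-D3(BJ)/def2-SVP in the gas phase.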